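All the forecaster could see was a drawing, the list of bonds that change, the level and the medium; it saw no number from the calculation. The drawing is this: `c1([c:7]([O-:3])c(cc(c1)Cc1c(N)nc(N)cc1)CC)CC.[CH3:1][Cl:6]>>c1(CC)cc(cc(CC)[c:7]1[O:3][CH3:1])Cc1c(nc(cc1)N)N.[Cl-:6]`. O3 carries the negative charge and is bonded to the ring carbon C7, and an ethyl group stands on each ring carbon next to C7. C1 is the methyl carbon of the chloromethane, bonded to Cl6. O3-C1 forms and C1-Cl6 breaks. What happens here is a displacement of halide from an alkyl halide by an aryloxide.

The forecaster pictured O3 attacking C1 from the side opposite chlorine in one step. The forecaster reasoned that the charge on oxygen would spread into the ring. That should make oxygen a weaker donor than a simple alkoxide and should raise the barrier. The two ethyl groups should help slightly by donating and should also stand in the approach to oxygen. A methyl carbon should be an undemanding target, so the forecaster judged that penalty to be modest. The distant ring with its two amino groups should have hardly any direct effect on the reacting centre. The forecaster expected heat to be released, since chloride would hold its charge well and a strong carbon-oxygen bond would form. The forecaster inferred a transition state somewhat early to central. The forecaster expected the carbon-chlorine bond to be stretched and the forming carbon-oxygen bond to stay well beyond its final length. The forecaster guessed a number for the barrier and one for each of the two bonds.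

A neural network potential named OrbMol v2 provided the geometries and energies. Barriers start from the two partners' complex, in gas-phase electronic energy, except where stated. Next, the height: the computation yields a 16.3 kcal/mol barrier. The blind forecast of 17.0 kcal/mol for the barrier turned out 0.7 kcal/mol too high. One starting conformer underlies the barrier.

Now the geometry. Charges and Wiberg bond orders come from GFN2-xTB. The atoms around the methyl carbon show an angle O3-C1-Cl6 of 179° in the transition structure. The two changing bonds carry O3-C1 with a bond order of 0.38 in the transition state and C1-Cl6 with a bond order of 0.49. On the ring side the structure has C7-O3 with a bond order of 1.27.

On the forming bond, the optimised structures have O3-C1 of length 1.45 Å at the path's product end and O3-C1 measuring 2.01 Å in the transition structure. The forecast of 2.00 Å for O3-C1 was 0.01 Å too short. The breaking bond shows C1-Cl6 at 1.81 Å at the reactant end of the path and C1-Cl6 measuring 2.24 Å at the saddle. The guess of 2.13 Å for C1-Cl6 ended up 0.11 Å too short. The potential imitates ωB97M-V in def2-TZVPD.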